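`[CH2:3]=[O+:8][O-:5].CC[OH:7]`

How do I read this step, atom by atom, from its drawing?

Start with what stands at the reacting atoms: C3 carries two hydrogens, O7 carries an ethyl group and H7, and O5 carries a formal negative charge beside the formally positive O8. The drawing is `[CH2:3]=[O+:8][O-:5].CC[OH:7]>>CC[O:7][CH2:3][O:8][OH:5]`. As drawn, from left to right, this step is an addition of the O-H bond of a single water or alcohol molecule across a carbonyl oxide, computed in the gas phase.

On the left stand two molecules. One is the carbonyl oxide, a chain of three heavy atoms in which C3 is double-bonded to O8 and O8 is singly bonded to O5; its partner is ethanol. On the right stands one neutral molecule, ethoxymethyl hydroperoxide. New on the product side are C3-O7 and O5-H7, and O7-H7 is gone. C3-O8 drops to a single bond. In the product, C3 stands between the two oxygens O7 and O8, and O5 is the end of a hydroperoxide group, with formal charge on neither O8 nor O5.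

All energies are electronic energies in the gas phase; one set of geometries, optimised at B3LYP-D3(BJ)/def2-SVP, serves both levels; each reaction energy is taken between the separate, relaxed molecules of the two sides. This step's reaction energy reads -57.9 kcal/mol at M06-2X/def2-TZVP and -56.0 kcal/mol at ωB97M-V/def2-TZVP; that is a shift of +1.9 kcal/mol. Among the 95 steps counted for this class, the median shift is +1.6 kcal/mol, with eight of ten between +0.5 kcal/mol and +2.2 kcal/mol; this step, one of those counted, lies inside that span. Given a further step of the class, the estimate of the reaction energy at ωB97M-V/def2-TZVP is the value at M06-2X/def2-TZVP plus 1.6 kcal/mol, allowing 1.1 kcal/mol (how far the span above reaches from its median); it is the shift's spread that the margin measures: how near either level comes to the true value is another matter. This step by the rule: -57.9 kcal/mol plus 1.6 kcal/mol comes to -56.3 kcal/mol, against -56.0 kcal/mol at ωB97M-V/def2-TZVP, a gap of 0.3 kcal/mol, inside the margin.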